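Take the step as drawn and look at what sits around the reacting atoms: `C1CC1[C:4](C1CC1)=[O+:2][BH3-:1]>>C1CC1[CH:4](C1CC1)[O:2][BH2:1]`. The step drawn here, read from left to right, is a hydride shift from boron to carbon in the Lewis adduct of a borane and a carbonyl compound. What do you find on the left? Two cyclopropyl groups sit on C4, the carbonyl carbon of dicyclopropyl ketone, and its oxygen, O2, is bonded to B1, the boron of a borane unit carrying three hydrogens, H1 among them. That molecule is the adduct of borane with the ketone, drawn with a formal positive charge on O2 and a formal negative charge on B1. And on the right? You have one neutral molecule, an alkoxyborane, in which C4 now carries the former H1, with no formal charge left on O2 or B1. Which bonds change? The new bond is H1-C4, and B1-H1 is lost. What happens between C4 and O2? C4-O2 drops to a single bond. Geometries, harmonic frequencies and energies are all computed at B3LYP-D3(BJ)/def2-SVP in the gas phase; both reaction energies are differences between the reactant and the product, each at its lowest located minimum, product side less reactant side; in this class one molecule becomes another; 298.15 K, every species an ideal gas at 1 atm. This step's reaction energy: -26.6 kcal/mol in electronic energy, -24.8 kcal/mol in free energy; the correction is +1.8 kcal/mol. The entropy term alone comes to +0.2 kcal/mol: as many molecules leave as entered, and what changes is mostly vibration; the remaining +1.6 kcal/mol of the correction comes from zero-point energy and thermal enthalpy. Taking every class together, over 14,077 computed steps in which one molecule becomes another, none larger than 26 non-hydrogen atoms, the corrections have their median at 0.0 kcal/mol; -1.7 kcal/mol to +2.8 kcal/mol holds four in five; for any such step of a class not counted here the electronic reaction energy stands as the estimate; margin 2.8 kcal/mol. +2.8 kcal/mol is the median correction of 253 counted steps of this one class; four in five of them lie from +1.7 kcal/mol to +3.7 kcal/mol; the step told here stands inside that range. On a further step of the class the estimate of the reaction energy in free energy is its electronic reaction energy plus 2.8 kcal/mol, give or take 1.1 kcal/mol, that range's farthest reach from its median; what the margin covers is the correction's spread, not the error of a reaction energy. This step by the coarser rule: -26.6 kcal/mol unchanged, against -24.8 kcal/mol from the calculation, a gap of 1.8 kcal/mol, inside that rule's margin of 2.8 kcal/mol. The class's rule on this step: -26.6 kcal/mol plus 2.8 kcal/mol gives -23.8 kcal/mol, 1.0 kcal/mol from the computed -24.8 kcal/mol, inside the class's margin of 1.1 kcal/mol; the nearer estimate is the class's.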